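`C[C@:6]1([N+](=O)[O-])[CH2:2][CH:7]=[N:1]1>>C/[C:6]([N+](=O)[O-])=[N:1]\[CH:7]=[CH2:2]`

`CC(=O)O[C@:6]1(C)[CH2:2][CH:7]=[N:1]1>>CC(=O)O/[C:6](C)=[N:1]/[CH:7]=[CH2:2]`

Read from left to right, both reactions drawn here are of one class: each is a four-electron ring opening of a 1-azetine.

The single change: the nitro member has a nitro group on C6, bound through its nitrogen, where the acetoxy member has an acetoxy group, bound through an oxygen. Each also has a methyl group on C6. Each reactant is an azetine, a four-membered ring of three carbons and one nitrogen with one double bond in the ring. Round the ring run C6, the methylene carbon C2, C7 and N1, and the double bond is C7-N1. In both members one bond breaks, C2-C6, and none forms. C2-C7 rises to a double bond, N1-C6 rises to a double bond, and C7-N1 drops to a single bond. The changed group sits directly on C6, an atom of the breaking bond. Each product is an open-chain imine: C7 and C2 make a vinyl group on N1, and C6 holds the methyl group and the nitro or acetoxy group of its member.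

All barriers here are electronic energies in the gas phase; no lower barrier is named where the two lie within 1.0 kcal/mol; the energies at both levels rest on the geometries optimised at B3LYP-D3(BJ)/def2-SVP; the two barriers have one kind of zero: the reactant at its lowest located minimum.

At B3LYP/def2-SVP the barrier is 36.0 kcal/mol for the nitro member and 28.8 kcal/mol for the acetoxy member: the acetoxy member has the lower one, by 7.2 kcal/mol.

For the nitro member the barrier at B3LYP-D3(BJ)/def2-SVP is 36.0 kcal/mol, for the acetoxy member it is 28.8 kcal/mol: the acetoxy member has the lower one, by 7.2 kcal/mol.

Going from B3LYP/def2-SVP to B3LYP-D3(BJ)/def2-SVP, the barrier of the nitro member moves by 0.0 kcal/mol, that of the acetoxy member by 0.0 kcal/mol: taken as the acetoxy member's barrier less the nitro member's, the gap is -7.2 kcal/mol before the change and after, no move to the tenth.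

Across 399 counted pairs of 336 reactions in this class, by size, the median move is 0.3 kcal/mol for a barrier and 0.2 kcal/mol for a gap, and eight gaps of ten move by 0.8 kcal/mol or less; of the 266 pairs whose gap is called at B3LYP/def2-SVP, the order is kept at B3LYP-D3(BJ)/def2-SVP by 254, turned round by none and too close to call for 12; the count holds this pair too.

Where a further pair of the class comes in, what the gap is at B3LYP/def2-SVP serves as the estimate at B3LYP-D3(BJ)/def2-SVP, and 0.8 kcal/mol is what eight of ten keep within; a single barrier moves further, though by less than twice as much: 0.3 kcal/mol in the median against 0.2 kcal/mol; the 0.8 kcal/mol comes from the spread of the gaps' moves and holds nothing of the error of either level.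

Here the gap moves by 0.0 kcal/mol and so lies within the 0.8 kcal/mol that eight of ten keep; the order of the two holds, with the acetoxy member the lower at B3LYP/def2-SVP as at B3LYP-D3(BJ)/def2-SVP.

How often such an estimate holds was counted on some computed cases of the class; for further cases it may hold less often.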